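The forecaster's first thought on seeing `[C@H]12[C@H]([N:1](C)[C@@H](c3ccccc3)[C@H](/C1=N/OC)CCC2)c1ccccc1.O=C(NC)[CH2:4][Cl:3]>>CNC(=O)[CH2:4][N@+:1]1(C)[C@H](c2ccccc2)[C@@H]2CCC[C@@H](/C2=N/OC)[C@@H]1c1ccccc1.[Cl-:3]` was that the lone pair of N1 should attack C4 from behind the C4-Cl3 bond and that chloride should leave. The change drawn is a halide displacement at carbon by a tertiary amine. The substrate is built from two six-membered rings that share three carbons. Its nitrogen, N1, carries a methyl group, and each carbon next to N1 carries a phenyl group. In the chloroacetamide, C4 sits between Cl3 and the amide carbonyl. Two neutral molecules stand on the left; on the right stand a cation with a positive N1 and a chloride anion.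

The forecaster reasoned that only the attraction between the two ions would ease this separation of charge. That should push the barrier up. Two features were expected to pull it down. The forecaster thought the amide carbonyl next to C4 would help through its acceptor orbital and its dipole. It reasoned that the amide hydrogen could stay near the departing chloride and ease its loss. The forecaster also judged a tertiary amine to be a good nucleophile. Against all this, the forecaster judged N1 hard to reach between its methyl group and the two benzylic carbons, and it expected the incoming methylene to squeeze in at a cost. Weak contacts between the partners should also be partly lost at the saddle point. From these opposing pulls the forecaster inferred a figure for the barrier. The forecaster expected C4-Cl3 to be clearly stretched, since chloride would need distance to carry its charge. It expected N1-C4 to stay well above its final length, and it reasoned that the groups around N1 would keep that bond somewhat long.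

OrbMol v2 (a neural network potential) gave both geometries and energies. Barriers count from the two partners' complex, in gas-phase electronic energy, if nothing else is said. For this step the calculation returns a barrier that comes to 43.6 kcal/mol. The blind forecast of 27.0 kcal/mol for the barrier came out 16.6 kcal/mol too low. The path began from one starting conformer.

GFN2-xTB yielded charges and Wiberg bond orders. The saddle point shows a bond order of 0.38 for N1-C4 in the transition state and a bond order of 0.47 for C4-Cl3.

Now the distances, beginning with the new bond. The product has an N1-C4 length of 1.50 Å at the end of the path, and the saddle point has N1-C4 of length 2.04 Å at the saddle. The forecast of 2.02 Å for N1-C4 ended up 0.02 Å too short.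

Next comes the bond to chlorine. The reactant side has a C4-Cl3 separation of 1.79 Å at the start of the path, and the saddle point has a C4-Cl3 separation of 2.37 Å at the saddle. The guess of 2.40 Å for C4-Cl3 came out 0.03 Å too long. The potential stands in for ωB97M-V/def2-TZVPD.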